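`c1ccc([C:6]([O:9][CH2:7][CH:3]=[CH2:1])=[S:4])nc1>>c1ccc([C:6](=[O:9])[S:4][CH2:1][CH:3]=[CH2:7])nc1`

`CC(C)[C:6]([O:9][CH2:7][CH:3]=[CH2:1])=[S:4]>>CC(C)[C:6](=[O:9])[S:4][CH2:1][CH:3]=[CH2:7]`

Taken from left to right as drawn, each of the two reactions is a [3,3] rearrangement of an O-allylic thiono compound to the S-allylic thiolo compound, drawn as one step.

Same in both, the 2-pyridyl member and the isopropyl member: the reacting atoms C1, C3, C7, O9, C6 and S4, and what happens to their bonds, so I only need to write this out once. Left-hand side: an allyl unit hangs through its methylene carbon C7 on O9, O9 sits on C6, and C6 carries S4 as a double bond; the alkene is C3 to C1. Right-hand side: the allyl unit hangs through C1 on S4, S4 sits on C6, and C6 carries O9 as a double bond; the alkene is C3 to C7. New on the right: S4-C1 forms. Gone from the left: O9-C7 breaks. C6-O9 rises to a double bond and S4-C6 drops to a single bond. C7-C3 rises to a double bond and C3-C1 drops to a single bond. The one group that changes is the group on C6: a 2-pyridyl ring in the 2-pyridyl member, an isopropyl group in the isopropyl member. On each side it is bonded directly to C6, an atom whose bonds change. O9 and S4 are next to C6, and the three allyl carbons lie further off.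

The same structures, those optimised at B3LYP-D3(BJ)/def2-SVP, are used at both levels; two reaction energies within 1.0 kcal/mol of each other are too close to call; otherwise the more negative one is named as the lower; one definition serves both members: right-hand side less left-hand side, taken between the reactant and the product, each at its lowest located minimum; the reaction energies compared are electronic ones, for the gas phase.

At B3LYP-D3(BJ)/def2-SVP the reaction energy of the 2-pyridyl member is -13.3 kcal/mol and that of the isopropyl member -12.3 kcal/mol; the two differ by 1.0 kcal/mol: too close to call.

The 2-pyridyl member's reaction energy at ωB97M-V/def2-TZVP amounts to -14.8 kcal/mol, the isopropyl member's to -13.7 kcal/mol; the two differ by 1.1 kcal/mol, with the 2-pyridyl member the lower.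

On paper, the isopropyl member's reaction forwards and the 2-pyridyl member's backwards add up to an exchange, whose energy is the isopropyl member's reaction energy less the 2-pyridyl member's.

The 2-pyridyl member's reaction energy shifts by -1.5 kcal/mol between B3LYP-D3(BJ)/def2-SVP and ωB97M-V/def2-TZVP; the isopropyl member's shifts by -1.4 kcal/mol; the difference between the two changes by 0.1 kcal/mol, from +1.0 kcal/mol to +1.1 kcal/mol.

For this class the count runs over 155 pairs, which draw on 135 reactions: a pair's difference changes by a median of 0.4 kcal/mol, against 1.5 kcal/mol for a reaction energy alone, both as sizes; in eight pairs out of ten the change is 0.7 kcal/mol or less; a lower member is named at B3LYP-D3(BJ)/def2-SVP in 72 pairs; at ωB97M-V/def2-TZVP that member stays lower in 58, gives way in none, and the call is too close in 14; this pair is one of the pairs counted for the class.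

Looking ahead to the next pair of this class, no correction is applied: the difference at B3LYP-D3(BJ)/def2-SVP is taken over at ωB97M-V/def2-TZVP, and eight times out of ten that misses by 0.7 kcal/mol or less; of the 72 ranked pairs the ranking survives in 58; for a single reaction energy the median shift is 1.5 kcal/mol: at least twice a difference's 0.4 kcal/mol; agreement between the two settings is counted; the accuracy of either level is a separate matter.

This pair: a change of 0.1 kcal/mol in the difference, within the 0.7 kcal/mol that covers eight pairs in ten; at B3LYP-D3(BJ)/def2-SVP no lower member can be named, while at ωB97M-V/def2-TZVP the 2-pyridyl member lies lower.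

How often such an estimate holds was counted on some computed cases of the class; for further cases it may hold less often.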